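Note to self: read the drawing before touching any number. The groups come first, in `FC(F)(F)[C:7](=[CH2:9])/[CH:8]=[C:1](/C(F)(F)F)[CH3:3]>>FC(F)(F)/[C:7]([CH3:9])=[CH:8]/[C:1](C(F)(F)F)=[CH2:3]`. C1 carries a trifluoromethyl group and the methyl carbon C3, and C3 holds H3, the hydrogen that moves. C7 carries the other trifluoromethyl group and the methylene end C9. C8 stands between C1 and C7 with its one hydrogen. On the left, C1 is double-bonded to C8 and C7 is double-bonded to C9. Reading across the arrow, H3-C3 breaks and H3-C9 forms. C3-C1 rises to a double bond, and so does C8-C7. C1-C8 drops to a single bond, and C7-C9 drops to a single bond as well. On the right, C9 is the methyl carbon and C3 is the methylene end, and each trifluoromethyl group stays on its carbon.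

The step drawn here, read from left to right, is a [1,5]-sigmatropic hydrogen shift. The molecules on the two sides of this step are the same, though atoms have changed places: the step is degenerate.

Open questions: how high is the saddle point for carrying H3 from C3 to C9, what does the reaction energy come to, and how far do these numbers differ from level to level?

The saddle point and the minima on both sides were optimised at B3LYP-D3(BJ)/def2-SVP in the gas phase. Every other level in these notes is a single point on those structures. Convention for these notes: unless the sentence names something else, read every energy as electronic energy at B3LYP-D3(BJ)/def2-SVP in the gas phase and every barrier as measured from the reactant at its lowest located minimum. For the saddle point, the calculation finds a barrier of 34.8 kcal/mol in electronic energy above the reactant at its lowest located minimum at B3LYP-D3(BJ)/def2-SVP in the gas phase. Across the whole step there is a reaction energy that comes to 0.0 kcal/mol in electronic energy between the reactant and the product, each at its lowest located minimum at B3LYP-D3(BJ)/def2-SVP in the gas phase.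

How far does the barrier differ once the level changes and the structures stay put? Take B3LYP/6-31G(d) next. This single point yields a barrier of 36.7 kcal/mol in electronic energy above the reactant at its lowest located minimum at B3LYP/6-31G(d)//B3LYP-D3(BJ)/def2-SVP in the gas phase. For the two ends of the step, it comes out with a reaction energy that comes to 0.0 kcal/mol in electronic energy between the reactant and the product, each at its lowest located minimum at B3LYP/6-31G(d)//B3LYP-D3(BJ)/def2-SVP in the gas phase. Set against B3LYP-D3(BJ)/def2-SVP, B3LYP/6-31G(d)//B3LYP-D3(BJ)/def2-SVP raises the barrier, counted from the reactant at its lowest located minimum, by 1.9 kcal/mol; both barriers are in electronic energy in the gas phase.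

Then B3LYP-D3(BJ)/6-31G(d), again as a single point on the same structures. Here the computed saddle point stands at a barrier of 36.2 kcal/mol in electronic energy above the reactant at its lowest located minimum at B3LYP-D3(BJ)/6-31G(d)//B3LYP-D3(BJ)/def2-SVP in the gas phase. The two ends of the step show a reaction energy that comes to 0.0 kcal/mol in electronic energy between the reactant and the product, each at its lowest located minimum at B3LYP-D3(BJ)/6-31G(d)//B3LYP-D3(BJ)/def2-SVP in the gas phase. Set against B3LYP-D3(BJ)/def2-SVP, B3LYP-D3(BJ)/6-31G(d)//B3LYP-D3(BJ)/def2-SVP raises the barrier, counted from the reactant at its lowest located minimum, by 1.4 kcal/mol; both barriers are in electronic energy in the gas phase.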